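Study note for later: `C1CC[CH:8]=[N+:9]([O-:2])C1.COC(=O)C[C:5]#[CH:3]>>COC(=O)C[C:5]1=[CH:3][O:2][N:9]2CCCC[C@@H:8]21`.

The forecaster's first thought on seeing the structures was that the ester group would pull only weakly on the triple bond from its place one methylene away from C5. It expected no strong lowering of the empty orbital of the alkyne from that group.

The step drawn here, read from left to right, is a 1,3-dipolar cycloaddition of a nitrone to an alkyne.

In this step, partner A is `[O-:2][N+:9]1=[CH:8]CCCC1`, which bears O2, C8 and N9, and partner B is `[CH:3]#[C:5]CC(=O)OC`, which bears C3 and C5. Reading the drawing slowly helps. Partner A has a six-membered ring with N9 in it, C8 doubly bonded to N9, and O2 on N9; the formal plus sits on N9 and the formal minus on O2. Partner B ends in a triple bond: C3 is the end carbon, and C5 carries the methylene that leads on to the ester group. Keep the mapping straight: C8 goes to C5, the internal carbon, and O2 goes to C3, the end carbon. C8-C5 forms, O2-C3 forms, C5-C3 drops to a double bond, and C8-N9 drops to a single bond. The product has a new five-membered ring through C5, C3, O2, N9 and C8, and this ring shares the edge between C8 and N9 with the old six-membered ring.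

Back to the forecast. The forecaster judged that partner A would bring no withdrawing group to help. The forecaster reasoned that the linear alkyne would have to bend at both carbons to react. The forecaster inferred that the barrier should be higher than for an activated partner. For the geometry, the forecaster pictured C8 and C5 as the softer, more substituted centres. It expected C8-C5 to be the shorter forming bond at the saddle point, and it expected O2-C3 to trail at a greater distance. The forecaster argued that short product bonds and a strong release of energy should place the saddle point early.

Now for the computed path. Unless something else is named, barriers are counted from the complex of the two partners and given in electronic energy, in the gas phase, at ωB97M-V/def2-TZVP//B3LYP-D3(BJ)/def2-SVP. The path has a single stage, and its saddle point carries a single imaginary frequency of 401i cm-1. How high is the climb? The calculation gives a barrier of 19.1 kcal/mol at ωB97M-V/def2-TZVP//B3LYP-D3(BJ)/def2-SVP in the gas phase, in electronic energy, above the complex of the two partners. The blind forecast of 18.0 kcal/mol for the barrier in electronic energy above the complex of the two partners at ωB97M-V/def2-TZVP//B3LYP-D3(BJ)/def2-SVP in the gas phase came out 1.1 kcal/mol too low, which counts as a hit. The same path ends with a reaction energy of -41.2 kcal/mol at ωB97M-V/def2-TZVP//B3LYP-D3(BJ)/def2-SVP in the gas phase, in electronic energy, between the minima at the two ends of the path.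

What do the forming bonds look like at the top? The reacting atoms form a ring of five atoms there. The optimised structure has C8-C5 at 2.27 Å at the transition state. The forecast of 2.20 Å for C8-C5 came out 0.07 Å too short, which counts as a hit. For the carbon-oxygen bond it has O2-C3 at 2.06 Å. The forecast of 2.35 Å for O2-C3 came out 0.29 Å too long. The guess that C8-C5 would be the shorter forming bond at the saddle point did not hold. The finished ring has C8-C5 at 1.53 Å at the product end of the path and O2-C3 at 1.37 Å.

Next, the electrons. The charges are IAO charges and the bond orders are of Wiberg's kind, in the IAO basis, at B3LYP-D3(BJ)/def2-SVP. The two forming bonds carry a C8-C5 bond order of 0.30 at the transition state and an O2-C3 bond order of 0.34. The bonds already present in the partners stand at a C8-N9 bond order of 1.39, a C5-C3 bond order of 2.49 and an O2-N9 bond order of 1.21.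

The frontier orbitals are worth writing down as well. Partner A has the HOMO of partner A at -5.6 eV at B3LYP-D3(BJ)/def2-SVP and the LUMO of partner A at -0.4 eV at B3LYP-D3(BJ)/def2-SVP. Partner B has the HOMO of partner B at -7.5 eV at B3LYP-D3(BJ)/def2-SVP and the LUMO of partner B at 0.1 eV at B3LYP-D3(BJ)/def2-SVP. Across the pair, the gap from the HOMO of partner A to the LUMO of partner B at B3LYP-D3(BJ)/def2-SVP, 5.7 eV, is smaller than the gap from the HOMO of partner B to the LUMO of partner A at B3LYP-D3(BJ)/def2-SVP, 7.1 eV. Which way does charge go? Partner A has given up 0.08 e of charge at the transition state, and partner B has taken up 0.08 e of charge at the transition state.

How far has each bond come? C8-C5 has covered 31% of the way to its product bond order at the transition state, and O2-C3 has covered 30% of the way to its product bond order. On average the two forming bonds stand at 31% of their change in bond order. Along the path C8-C5 and O2-C3 change together. Of the stretching of the two forming bonds in the imaginary mode, C8-C5 makes up 58%. As for where on the path the step tops out, the blind forecast that the transition state would be early holds: the saddle point is early.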